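How high is the barrier when this ammonium ylide breaks apart, and which bonds change on the way?

Start with the groups in the reaction as drawn, `C[N+:5](C)([CH2:8][CH3:9])[CH-:4][c:2]1cccc(Cl)c1>>[CH2:9]=[CH2:8].C[N:5](C)[CH2:4][c:2]1cccc(Cl)c1`. The step drawn here, read from left to right, is an alpha',beta elimination of a free ammonium ylide over five centres, the ylide carbon taking the beta hydrogen, giving an alkene and a tertiary amine.

N5 carries a positive formal charge and bears four carbons: two methyl groups, the methylene carbon C8 of an ethyl group, and C4. C4 carries a negative formal charge and bears one hydrogen and the ring carbon C2 of a benzene ring, and that ring has a chlorine meta to C2. C9 is the methyl end of the ethyl group, and H9 is one of its three hydrogens.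

One bond forms and two break. H9-C9 breaks and H9-C4 forms. C8-N5 breaks, and C9-C8 rises to a double bond. The alkene `[CH2:9]=[CH2:8]` is new, with C8 and C9 each bearing two hydrogens. In the amine `C[N:5](C)[CH2:4][c:2]1cccc(Cl)c1`, N5 is neutral and bears the two methyl groups and C4, which is now uncharged and bears two hydrogens, the former H9 among them.

B3LYP-D3(BJ)/def2-SVP, gas phase, for energies, geometries and harmonic frequencies alike; in this class one molecule passes through the saddle point, and both barriers count from the reactant at its lowest located minimum. A barrier with zero-point energy is the electronic barrier plus the change in the energy that vibrations retain at absolute zero. For this step the calculation gives 9.8 kcal/mol in electronic energy and 6.3 kcal/mol with zero-point energy: its correction is -3.5 kcal/mol. 35 of this class's steps give a median correction of -3.2 kcal/mol; their middle four fifths span -4.0 kcal/mol to -1.6 kcal/mol; the step told here lies inside that range. Taking 3.2 kcal/mol off the electronic barrier of each of these steps gave the one with zero-point energy to within 1.6 kcal/mol in at least four cases in five: the margin to keep. What the median correction gives here, 6.6 kcal/mol, misses the computed 6.3 kcal/mol by 0.3 kcal/mol: inside the margin. B3LYP-D3(BJ)/def2-SVP puts this step's electronic barrier too low: on the same geometries ωB97M-V/def2-TZVP gives 19.6 kcal/mol.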